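Four bonds have to change in `CC[C@H:1]1[C:3](=O)[C:6](OC)=[C:8]1OC>>CC/[CH:1]=[C:8](/OC)[C:6](OC)=[C:3]=O`: C3-C1 breaks, C3-C6 rises to a double bond, C8-C1 rises to a double bond, and C6-C8 drops to a single bond. No pair of atoms that starts unbonded ends up bonded, so the whole change runs through atoms that are already joined.

The reactant holds a four-membered ring of C1, C3, C6 and C8. C3 carries the carbonyl oxygen, C6 and C8 each carry a methoxy group, and C1, a stereocentre, carries a hydrogen and an ethyl group. In the drawn product that ring is gone. A chain runs from C1 through C8 and C6 to C3, with the methoxy groups still on C8 and C6. C3 is now bonded to C6 and to its oxygen alone. C1 keeps its hydrogen and its ethyl group, is no stereocentre any more, and the drawing fixes the geometry of its double bond to C8. The step drawn here, read from left to right, is an electrocyclic ring opening of a cyclobutenone to a vinylketene.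

Which bond is there to follow along the path? The one bond lost is C3-C1. Its length and bond order are the things to read at each point. Charges are IAO charges and bond orders are Wiberg bond orders in the IAO basis. Energies are given in electronic energy at B3LYP-D3(BJ)/def2-SVP in the gas phase, unless something else is named, and a barrier is counted from the minimum at the reactant end of the path.

What stands between C3 and C1 on the way up? In the calculation, 27% into the stretch of the path in which the bonds change, the electronic energy at B3LYP-D3(BJ)/def2-SVP in the gas phase stands at 23.2 kcal/mol above the minimum at the reactant end of the path; C3-C1 is 1.89 Å long (bond order 0.66).

At which place on that stretch does the change in this bond reach its midpoint? C3-C1 reaches half of its change at 43% of the stretch of the path in which the bonds change.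

And the transition state, where does it lie? The transition state comes at 55% of that stretch, and judged by how far the bond changes have come, the transition state is late.

What does the molecule look like at that place? Again the gap between C3 and C1 is the thing to look at on the computed path: 55% into the stretch of the path in which the bonds change, the electronic energy at B3LYP-D3(BJ)/def2-SVP in the gas phase stands at 30.2 kcal/mol above the minimum at the reactant end of the path; C3-C1 is 2.25 Å long (bond order 0.33).

How high is the summit of the path? The calculation gives a 30.2 kcal/mol barrier in electronic energy above the minimum at the reactant end of the path at B3LYP-D3(BJ)/def2-SVP in the gas phase, with a 33.6 kcal/mol barrier in electronic energy above the minimum at the reactant end of the path at ωB97M-V/def2-TZVP//B3LYP-D3(BJ)/def2-SVP in the gas phase beside it.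

In how many stages do the four bonds change? Along the path the bonds change in one stage.

And on the far side of the transition state, what stands between C3 and C1? Along the computed path, 96% into the stretch of the path in which the bonds change, the electronic energy at B3LYP-D3(BJ)/def2-SVP in the gas phase stands at 24.6 kcal/mol above the minimum at the reactant end of the path; C3-C1 is 2.69 Å long (bond order 0.10). At 96% of that stretch the path is not yet at its end: the energy there lies 5.1 kcal/mol above the minimum at the product end of the path. The step comes to a 19.5 kcal/mol reaction energy in electronic energy between the minima at the two ends of the path at B3LYP-D3(BJ)/def2-SVP in the gas phase.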